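`O=[c:9]1[o:6][n:3][c:8](-[c:7]2ccc(F)nc2)[o:5]1`

Start with what hangs on the reacting atoms as drawn: a fluoropyridine ring on C8 and an exocyclic carbonyl oxygen on C9, in `O=[c:9]1[o:6][n:3][c:8](-[c:7]2ccc(F)nc2)[o:5]1>>O=[C:9]=[O:6].Fc1cc[c:7]([N:3]=[C:8]=[O:5])cn1`. As drawn, from left to right, this step is a loss of carbon dioxide from a dioxazolone to an isocyanate (the Lossen type). The reactant is a five-membered ring of two carbons, two oxygens and one nitrogen. In that ring, C9 is bonded to O5 and O6, O6 to N3, and C8 to both N3 and O5. Outside the ring, C8 carries C7, a carbon of the pyridine. One ring carbon separates C7 from the pyridine nitrogen, and the fluorine stands on the other neighbour of that nitrogen, para to C7. The product side has two molecules. One is carbon dioxide, made of C9, O6 and the carbonyl oxygen of the reactant. The other is the aryl isocyanate, an unbranched chain running from the pyridine carbon C7 to N3, on to C8 and ending at O5. N3-O6 breaks and C9-O5 breaks, which opens the ring. C7-C8 breaks as well, and C7-N3 is the new bond. O6-C9 rises to a double bond, and C8-O5 rises to a double bond. The comparison is of electronic energies in the gas phase; only the level of the energy changes: the geometries are those of B3LYP-D3(BJ)/def2-SVP; reaction energies are differences between the separate, relaxed molecules of the two sides. This step's reaction energy reads -41.4 kcal/mol at B3LYP-D3(BJ)/def2-SVP and -45.1 kcal/mol at B3LYP-D3(BJ)/def2-TZVP; the shift is -3.7 kcal/mol. Among the 256 steps counted for this class, shifts run from -4.5 kcal/mol to -3.5 kcal/mol in eight cases of ten, with a median of -3.9 kcal/mol; among those counted, this step lies inside that span. Given a further step of the class, take 3.9 kcal/mol off the value at B3LYP-D3(BJ)/def2-SVP, and the result estimates its reaction energy at B3LYP-D3(BJ)/def2-TZVP; the margin is 0.6 kcal/mol (how far the span above reaches from its median); what the margin covers is the shift's spread among the counted steps, not the error of either level. Worked on this step, -41.4 kcal/mol less 3.9 kcal/mol makes -45.3 kcal/mol; the value computed at B3LYP-D3(BJ)/def2-TZVP is -45.1 kcal/mol, 0.2 kcal/mol away, inside the margin.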